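The forecaster could see the structures of this step, the bonds that change, the level, the medium and what was asked. Every number of the calculation stayed hidden from it. I start from the same drawing: `COC(=O)[C:3](C(C)=O)=[N+:9]=[N-:1].C[C:5]#[C:7]C(F)F>>COC(=O)[C@:3]1(C(C)=O)[N:9]=[N:1][C:7](C(F)F)=[C:5]1C`. The step drawn here, read from left to right, is a 1,3-dipolar cycloaddition of a diazo compound to an alkyne. Partner A is `COC(=O)[C:3](=[N+:9]=[N-:1])C(C)=O`, which bears N1, C3 and N9, and partner B is `C[C:5]#[C:7]C(F)F`, which bears C5 and C7.

I read the drawing myself, one atom at a time. C3 carries the ester group and the acetyl group, and it is doubly bonded to N9. N1 is the terminal nitrogen. C5 carries a methyl group. C7 carries the difluoromethyl group. Two bonds form: C3-C5 and N1-C7. That closes a ring of five atoms, namely C3, N9, N1, C7 and C5. C3-N9 drops to a single bond. C5 and C7 are triply bonded in partner B and doubly bonded in the product. C3 ends with four neighbours: the ester carbon, the acetyl carbon, N9 and C5. That much is settled by the drawing.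

Now the forecaster's line of thought. The forecaster reasoned that the ester and acetyl groups on C3 would stabilise the dipole strongly. It reasoned that this would mute the nucleophilic character of C3. The forecaster assumed that the alkyne would have to act as the electron-rich partner. It judged that the methyl group on C5 would donate weakly. It judged that the difluoromethyl group on C7 would withdraw inductively. The forecaster concluded that both partners would be somewhat deactivated. From there it guessed a figure for the barrier above the complex of the two partners. It also guessed a length for each forming bond at the saddle point. The forecaster expected C3-C5 to be the shorter contact and N1-C7 the longer one. It concluded that the transition state should be central between reactant and product.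

Now I turn to the calculation. I begin with the path itself. The path runs in one stage. The saddle point has a single imaginary frequency of 416i cm-1.

I take the forming bonds one by one. The optimised structure has C3-C5 at 2.30 Å at the transition state. The forecast of 2.28 Å for C3-C5 was 0.02 Å too short, which counts as a hit. The carbon-nitrogen contact comes out with N1-C7 at 2.11 Å. The forecast of 2.45 Å for N1-C7 was 0.34 Å too long. The guess that C3-C5 would be the shorter contact and N1-C7 the longer one does not hold. The path ends with C3-C5 at 1.50 Å at the product end of the path and N1-C7 at 1.42 Å. The motion itself is the next thing I check. Of the stretching of the two forming bonds in the imaginary mode, C3-C5 makes up 54%, and of the stretching of the two forming bonds in the imaginary mode, N1-C7 makes up 46%.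

Next I need a measure for the bonds. The bond orders are of Wiberg's kind, in the IAO basis and the charges are IAO charges, at B3LYP-D3(BJ)/def2-SVP. The forming bonds stand with a C3-C5 bond order of 0.28 at the transition state and an N1-C7 bond order of 0.34. The bonds of the two partners carry a C3-N9 bond order of 1.20, a C5-C7 bond order of 2.40 and an N9-N1 bond order of 2.27. C3-C5 has covered 28% of the way to its product bond order, and N1-C7 has covered 31% of the way to its product bond order. On average the two forming bonds stand at 29% of their change in bond order. On the place of the saddle point along the path: the blind forecast that the transition state would be central does not hold: the saddle point is early.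

I turn to charge. The diazo carbon has a charge of -0.16 e on C3 at the reactant end of the path, then a charge of -0.08 e on C3 at the transition state. The split between the partners is a net charge of 0.01 e on partner A at the transition state and a net charge of -0.01 e on partner B at the transition state.

The frontier orbitals come next. One molecule brings the HOMO of partner A at -7.1 eV at B3LYP-D3(BJ)/def2-SVP and the LUMO of partner A at -2.4 eV at B3LYP-D3(BJ)/def2-SVP. The other brings the HOMO of partner B at -7.8 eV at B3LYP-D3(BJ)/def2-SVP and the LUMO of partner B at 0.2 eV at B3LYP-D3(BJ)/def2-SVP. The gap from the HOMO of partner B to the LUMO of partner A at B3LYP-D3(BJ)/def2-SVP, 5.4 eV, is smaller than the gap from the HOMO of partner A to the LUMO of partner B at B3LYP-D3(BJ)/def2-SVP, 7.3 eV.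

Now the energies. Unless something else is named, barriers are counted from the complex of the two partners and given in electronic energy, in the gas phase, at ωB97M-V/def2-TZVP//B3LYP-D3(BJ)/def2-SVP. From one minimum to the other, the path has a -38.7 kcal/mol reaction energy at ωB97M-V/def2-TZVP//B3LYP-D3(BJ)/def2-SVP in the gas phase, in electronic energy, between the minima at the two ends of the path. I check the medium next: going from the gas phase to the SMD (solvation model based on density) continuum model of acetonitrile at B3LYP-D3(BJ)/def2-SVP, in electronic energy, moves the barrier, counted from the complex of the two partners, by 0.4 kcal/mol: the two values count as about the same. A second medium comes behind it: going from the gas phase to the SMD (solvation model based on density) continuum model of toluene at B3LYP-D3(BJ)/def2-SVP, in electronic energy, moves the barrier, counted from the complex of the two partners, by 0.3 kcal/mol: the two values count as about the same. The barrier across the levels is the last thing I need. The barrier in electronic energy above the complex of the two partners in the gas phase, always with the saddle point and the minima on both sides as optimised at B3LYP-D3(BJ)/def2-SVP, comes to 26.2 kcal/mol at B3LYP-D3(BJ)/def2-SVP, 26.0 kcal/mol at B3LYP/6-31G(d), 24.5 kcal/mol at B3LYP-D3(BJ)/6-31G(d), 24.4 kcal/mol at PBE0-D3(BJ)/def2-SVP and 27.6 kcal/mol at ωB97M-V/def2-TZVP. The blind forecast of 24.0 kcal/mol for the barrier in electronic energy above the complex of the two partners at ωB97M-V/def2-TZVP//B3LYP-D3(BJ)/def2-SVP in the gas phase was 3.6 kcal/mol too low.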